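When the four-membered ring of this cyanomethyl compound opens, which geometry of the new alkene goes with which barrier?

Let us begin with what the two paths share, and take it slowly. Both start from the same ring skeleton, drawn as `CO[C:9]1=[CH:3][C:1](=O)[C@@H:5]1CC#N` on the E-alkene path and as `CO[C:9]1=[CH:3][C:1](=O)[C@H:5]1CC#N` on the Z-alkene path. The two drawings differ only in the handedness written at C5: they are mirror images, and either enantiomer can take either path. Now walk round the ring with the labels in view: `CO[C:9]1=[CH:3][C:1](=O)[C@@H:5]1CC#N`. C1 carries the carbonyl oxygen, C3 carries a hydrogen, C9 carries the methoxy group, and C5 carries a hydrogen and the cyanomethyl group. These four atoms make up the ring.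

Next, the reaction as written for the E-alkene path: `CO[C:9]1=[CH:3][C:1](=O)[C@@H:5]1CC#N>>CO/[C:9]([CH:3]=[C:1]=O)=[CH:5]/CC#N`. C1-C5 breaks, and the ring is gone. C1-C3 rises to a double bond, and C1 keeps its double bond to oxygen as well. C9-C5 rises to a double bond, while C3-C9 drops to a single bond. The methoxy group and the cyanomethyl group come through untouched. For the Z-alkene path the reaction reads `CO[C:9]1=[CH:3][C:1](=O)[C@H:5]1CC#N>>CO/[C:9]([CH:3]=[C:1]=O)=[CH:5]\CC#N`, and the list of changing bonds is the same, atom for atom.

The fork therefore lies in the name of the product, and the bonds stay the same on both paths. At the new C9-C5 double bond, C9 holds the methoxy group and the chain ending at C1, and C5 holds a hydrogen and the cyanomethyl group. These groups can be arranged in two ways across that double bond: `CO/C(C=C=O)=C/CC#N` is the E-alkene and `CO/C(C=C=O)=C\CC#N` is the Z-alkene.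

That leaves three things to ask. How high does each transition state stand above the starting ring? What distinguishes the two transition states at the breaking bond C1-C5? And where does each product lie relative to its reactant?

Take the heights to begin with. For the energies that follow, barriers are counted from the reactant at its lowest located minimum; unless something else is named they are given in electronic energy, in the gas phase, at ωB97M-V/def2-TZVP//B3LYP-D3(BJ)/def2-SVP. Setting the two saddle points side by side, going from the E-alkene path to the Z-alkene path lowers the barrier in electronic energy above the reactant at its lowest located minimum at ωB97M-V/def2-TZVP//B3LYP-D3(BJ)/def2-SVP in the gas phase by 3.6 kcal/mol, from 30.3 kcal/mol to 26.7 kcal/mol. In the calculation, the Z-alkene path is favoured over the E-alkene path, of the paths computed.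

Now look inside the two transition states, at the bond that breaks and at the two carbons it joins. For this question, by bond order is meant the Wiberg bond order in the IAO basis, by charge the IAO charge, at B3LYP-D3(BJ)/def2-SVP. The two paths are about the same in the share of its change in bond order that C1-C5 has made, the charge on C1 and the charge on C5, all at the transition state.

Then come the two products, each measured against its own starting ring. On the product side, the reaction energy in electronic energy between the separate, relaxed molecules of the two sides at ωB97M-V/def2-TZVP//B3LYP-D3(BJ)/def2-SVP in the gas phase on the E-alkene path, 4.4 kcal/mol, is lower than that on the Z-alkene path, 7.0 kcal/mol.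

Back at the two saddle points, the barrier in electronic energy above the reactant at its lowest located minimum at B3LYP-D3(BJ)/def2-SVP in the gas phase on the Z-alkene path, 23.3 kcal/mol, is lower than that on the E-alkene path, 27.2 kcal/mol.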